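Let's start with what the forecaster had on the desk: the two structures, the bond that changes, the level of theory and the medium. What it could not see was any number from the calculation. So you should look at the same drawing first: `COCc1ccc[c:9]([N:8]=[N+:7]=[N-:5])[n:2]1>>COCc1ccc[c:9]2[n:8][n:7][n:5][n:2]12`.

The step drawn here, read from left to right, is an azide-tetrazole ring closure.

What can you read off? The six-membered ring holds the nitrogen N2. Its neighbour C9 carries a chain of three nitrogens, N8, N7 and N5, with N5 at the free end. The carbon on the other side of N2 carries the methoxymethyl group. N2-N5 is the bond that forms. The product has a five-membered ring fused to the six-membered one.

What should happen, for someone with only this drawing? The forecaster pictured the lone pair on N2 attacking N5 while the chain bends. The forecaster reasoned that the cost of the climb would lie mainly in that bending and in disturbing the pi system of the ring. The forecaster judged that the methoxymethyl group should matter only a little, since its small effects would nearly cancel. That left it guessing a barrier close to that of the parent system. The forecaster argued that the two ends should lie close in energy, and that the transition state should stand about midway between them. It concluded that the transition state would be central, and it guessed a length for the forming bond to go with that picture.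

Now for the calculation. Energies are given in electronic energy at ωB97M-V/def2-TZVP//B3LYP-D3(BJ)/def2-SVP in the gas phase and a barrier is counted from the reactant at its lowest located minimum, unless something else is named.

Comparing the two ends of the step, the calculation has a -4.9 kcal/mol reaction energy between the reactant and the product, each at its lowest located minimum, in electronic energy at ωB97M-V/def2-TZVP//B3LYP-D3(BJ)/def2-SVP in the gas phase. At this level the product lies further below the reactant than the forecaster's guess of two ends close in energy would suggest.

And how high is the climb between them? It comes out as a 20.2 kcal/mol barrier above the reactant at its lowest located minimum, in electronic energy at ωB97M-V/def2-TZVP//B3LYP-D3(BJ)/def2-SVP in the gas phase.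

The blind forecast of 22.0 kcal/mol for the barrier in electronic energy above the reactant at its lowest located minimum at ωB97M-V/def2-TZVP//B3LYP-D3(BJ)/def2-SVP in the gas phase was 1.8 kcal/mol too high, which counts as a hit.

What about the new bond itself? The optimised structures give N2-N5 measuring 1.35 Å at the product end of the path and N2-N5 measuring 1.99 Å at the transition state.

The forecast of 2.05 Å for N2-N5 was 0.06 Å too long, which counts as a hit.

What does the path look like from end to end? The path has a single stage.

Next, you can follow the electrons. The charges are IAO charges and the bond orders are of Wiberg's kind, in the IAO basis, at B3LYP-D3(BJ)/def2-SVP.

Take the joining atoms one at a time. The path runs from N2 with a charge of -0.33 e at the reactant end of the path to N2 with a charge of -0.19 e at the transition state. At the free end of the chain it runs from N5 with a charge of -0.14 e at the reactant end of the path to N5 with a charge of -0.08 e at the transition state.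

How far have the bonds come at the saddle point? There you find a bond order of 0.44 for N2-N5, a bond order of 1.18 for C9-N8 and a bond order of 2.08 for N7-N5.

N2-N5 has made 37% of its change in bond order.

The blind forecast that the transition state would be central does not hold: this is an early transition state.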